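In `[H]/[O+:7]=[C-:1]\[CH:6](N=C)[C:3](=C)N>>C=N/[CH:6]=[C:1](/[OH:7])[C:3](=C)N`, the bond C1-C3 has to be made and the bond C3-C6 has to be broken. The steps classed with this one are steps that start from one molecule, taken from a public data set and computed anew; they share one pattern of bonds with it: a carbon-carbon bond forms, a carbon-carbon bond breaks, a carbon-carbon single bond becomes a double bond and a carbon-oxygen double bond becomes a single bond. Membership goes by the changing bonds and by which of them share an atom, not by what else the molecule bears; the largest member has 10 non-hydrogen atoms. The reactant is an open chain. Its C1 has two neighbours, O7 and C6, and is joined to O7 by a double bond; C1 carries a formal negative charge and O7, which bears a hydrogen, a formal positive charge. C6 is a saturated carbon with one hydrogen and three further neighbours: C1, C3 and the nitrogen of an imine unit that ends in a methylene carbon. C3 is an alkene carbon that bears a terminal methylene group and an amino group, and it is linked to the rest of the molecule through C6 alone. At the saddle point C1, C3 and C6 form a three-membered ring, and O7 lies outside it. In the product, C1-O7 drops to a single bond and C1-C6 rises to a double bond. The product carries no formal charges: C1 bears C3 and the hydroxyl group of O7, and its double-bond partner C6 bears a hydrogen and the imine nitrogen. Barriers from the minimum at the reactant end of the path, in electronic energy, in the gas phase, on geometries optimised at B3LYP-D3(BJ)/def2-SVP. +2.6 kcal/mol: by so much this step's barrier moves from M06-2X/def2-TZVP, 21.8 kcal/mol, to ωB97M-V/def2-TZVP, 24.4 kcal/mol. That move has a median of +1.8 kcal/mol in its class (62 steps computed alike) and runs from +1.2 kcal/mol to +3.1 kcal/mol in eight of ten: this step lies inside that span. Take the barrier at M06-2X/def2-TZVP of a next step computed alike and add the median of its class; the barrier at ωB97M-V/def2-TZVP should lie within 1.3 kcal/mol of that: of the steps counted, eight of ten or more bear that out. This step's own barriers, 21.8 kcal/mol at M06-2X/def2-TZVP and 24.4 kcal/mol at ωB97M-V/def2-TZVP, differ by 2.6 kcal/mol; adding the median gives 23.6 kcal/mol and leaves 0.8 kcal/mol: within the allowance. This step is itself among the 62 steps counted.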